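Take the structure `O=[S:8]1(=O)[CH2:7][CH:4]=[CH:5][C@H:9]1Oc1ccccc1` and read off what sits where. You have a five-membered ring that holds a sulfone sulfur. That sulfur is S8, and it carries two oxo oxygens. One ring neighbour of S8 is C7, a plain methylene. The other is C9, which bears one hydrogen and, through an oxygen, a phenoxy group. Between C7 and C9 lie C4 and C5, joined by the ring's double bond.

What has to happen? C7-S8 and C9-S8 both break, while C7-C4 and C5-C9 each rise to a double bond and C4-C5 drops to a single bond. What remains is the diene `C=C/C=C\Oc1ccccc1`, next to free `O=S=O`.

What would you predict from the drawing alone? The forecaster reasoned that the two bonds to sulfur should not break in step. It argued that C9 would turn electron-poor as C9-S8 lengthened, and that the oxygen lone pair of the phenoxy group would stabilise that carbon. C7 should get no such help, so C9-S8 was expected to run ahead of C7-S8. The forecaster pictured a single concerted event all the same, with one transition state and no intermediate. That transition state should sit roughly midway, with the carbon-sulfur bonds stretched and the sulfur dioxide not yet free. The forecaster expected two strong bonds to need stretching before the emerging diene paid the cost back, and it judged that the oxygen would ease the barrier only somewhat.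

Now walk along the path with the calculation. What follows is electronic energy at B3LYP-D3(BJ)/def2-SVP in the gas phase wherever nothing else is named, with each barrier counted from the minimum at the reactant end of the path. Charges are IAO charges and bond orders are Wiberg bond orders in the IAO basis.

Near the reactant end, keep your eye on S8 and its two carbon neighbours. 2% into the stretch of the path in which the bonds change, the electronic energy at B3LYP-D3(BJ)/def2-SVP in the gas phase stands at 6.3 kcal/mol above the minimum at the reactant end of the path; C7-S8 is 1.86 Å long (bond order 0.72), C9-S8 is 1.97 Å long (0.62).

Where does the transition state lie? The transition state comes at 45% of the stretch of the path in which the bonds change. The top of the path carries a barrier in electronic energy above the minimum at the reactant end of the path at B3LYP-D3(BJ)/def2-SVP in the gas phase that comes to 17.1 kcal/mol. Beside it stands a barrier in electronic energy above the minimum at the reactant end of the path at ωB97M-V/def2-TZVP//B3LYP-D3(BJ)/def2-SVP in the gas phase that comes to 29.9 kcal/mol. The blind forecast that the transition state would be central holds: judged by how far the bond changes have come, the transition state is central. On the height of the barrier, the blind forecast of 29.0 kcal/mol for the barrier in electronic energy above the minimum at the reactant end of the path at B3LYP-D3(BJ)/def2-SVP in the gas phase lies 11.9 kcal/mol over the calculated value.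

Do the two bonds to sulfur change together, or one after the other? Look at where each one passes the midpoint of its change. C9-S8 reaches half of its change at 39% of the stretch of the path in which the bonds change, and C7-S8 reaches half of its change at 54% of that stretch. The blind forecast that C9-S8 would change before C7-S8 along the path has the numbers leaning in its favour: they put C9-S8 ahead, though not by enough on every measure for a firm call.

Now go beyond the top of the path and look at the same two bonds once more. 75% into the stretch of the path in which the bonds change, the electronic energy at B3LYP-D3(BJ)/def2-SVP in the gas phase stands at 9.2 kcal/mol above the minimum at the reactant end of the path; C7-S8 is 2.45 Å long (bond order 0.19), C9-S8 is 2.73 Å long (0.08).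

And the shape of the whole path, from the ring to the diene and sulfur dioxide? The blind forecast that the path would run in one stage holds: the path runs in one stage.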